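What separates the two reaction energies of this step, how far apart do they lie, and in which direction?

Start from the drawing and from what sits on the reacting atoms: `O=c1o[cH:8][cH:7][cH:6][cH:9]1.COC(OC)[CH:3]=[CH2:1]>>COC(OC)[C@H:3]1[C@@H:9]2C(=O)O[C@@H:8]([CH:7]=[CH:6]2)[CH2:1]1`.

The step drawn here, read from left to right, is a Diels-Alder reaction of a 2-pyrone with an alkene.

On the left stand two molecules. The pyrone is a cyclic ester, a lactone. Its four ring carbons C8, C7, C6 and C9 run in a row from the ring oxygen to the carbonyl carbon, each with one hydrogen; the ring oxygen sits on C8 and the carbonyl carbon on C9. The alkene has its double bond between C3 and C1. C1 is a methylene end with two hydrogens and no other group. C3 has one hydrogen and an acetal carbon, which bears two methoxy groups and stands right next to the reacting double bond.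

On the right stands one molecule: a ring of six carbons spanned by a lactone bridge. Two bonds form, C9-C3 and C8-C1, so the two alkene carbons join the two ends of the row of ring carbons. No bond breaks. C3-C1 drops to a single bond, as do C9-C6 and C7-C8, and C6-C7 rises to a double bond. C3, C8 and C9 are drawn as stereocentres in the product.

Both reaction energies are differences between the separate, relaxed molecules of the two sides, product side less reactant side; throughout this class two molecules become one; geometries, harmonic frequencies and energies are all computed at B3LYP-D3(BJ)/def2-SVP in the gas phase; free energies are for ideal gases at 298.15 K, each species at 1 atm. In electronic energy the reaction energy is -27.3 kcal/mol, in free energy -8.9 kcal/mol: this step's correction comes to +18.4 kcal/mol. By itself the entropy term is +14.9 kcal/mol: of two molecules' translation and rotation only one molecule's is left in the product; the rest of the correction, +3.5 kcal/mol, is zero-point energy and thermal enthalpy. Taking every class together, over 22,021 computed steps in which two molecules become one, none larger than 28 non-hydrogen atoms, +18.1 kcal/mol is the median correction, and from +16.1 kcal/mol to +19.7 kcal/mol lie four in five; without a class to go by, the estimate is the electronic reaction energy plus 18.1 kcal/mol, give or take 2.0 kcal/mol. The margin is too narrow for some kinds of joining, though, whose correction is only about 15 kcal/mol. Within the class, over 317 counted steps, the correction has its median at +18.8 kcal/mol; +18.1 kcal/mol to +19.5 kcal/mol holds four of five; this step lies inside that range. On a further step of the class the estimate of the reaction energy in free energy is its electronic reaction energy plus 18.8 kcal/mol, give or take 0.7 kcal/mol (how far that range reaches from its median); such a margin covers the correction alone and says nothing of how accurate either reaction energy is. Here the rule by the count of molecules yields -9.2 kcal/mol and the calculation -8.9 kcal/mol: a gap of 0.3 kcal/mol, inside that rule's margin of 2.0 kcal/mol. The class's rule yields -27.3 kcal/mol plus 18.8 kcal/mol, that is -8.5 kcal/mol, and leaves 0.4 kcal/mol to the computed -8.9 kcal/mol: inside the class's margin of 0.7 kcal/mol; here the coarser rule comes nearer.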